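When a carbon bearing two fluorines meets a ring double bond, where does the saddle point lie, in its bonds and in its energy?

Here is the step, with the reacting atoms labelled: `F[C:2]F.C1CC[C:3](C2CC2)=[CH:5]C1>>F[C:2]1(F)[C@@H:5]2CCCC[C@:3]12C1CC1`. The step drawn here, read from left to right, is an addition of a singlet carbene to an alkene (cyclopropanation). Start with the names: partner A is `F[C:2]F`, which bears C2, and partner B is `[CH:5]1=[C:3](C2CC2)CCCC1`, which bears C3 and C5.

Now read the drawing with me. C2 carries its two fluorines and nothing else. Partner B is a six-membered ring with one double bond. C3 and C5 are the two ends of that double bond. C3 also bears a cyclopropyl group, and C5 bears one hydrogen. What has to happen? Two bonds form, C2-C5 and C2-C3. C5-C3 drops to a single bond. The product has a new three-membered ring fused to the six-membered one.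

You can see what stays open. The two ends of the double bond carry different groups, so how long is each new bond at the saddle point, and how far has each come?

Take the lengths. The optimised saddle point has lengths of 1.97 Å for C2-C5 and 2.54 Å for C2-C3 at the transition state. For comparison, the structure at the close of the step has a C2-C5 distance of 1.48 Å at the product end of the path and a C2-C3 distance of 1.49 Å.

How far has each bond come? You need a measure for that: by bond order is meant the Wiberg bond order in the IAO basis, by charge the IAO charge, at B3LYP-D3(BJ)/def2-SVP. The saddle point shows a bond order of 0.45 for C2-C5 at the transition state and a bond order of 0.31 for C2-C3, and the old double bond stands at a bond order of 1.43 for C5-C3. Now the progress: C2-C5 has made 43% of its change in bond order, and C2-C3 has made 29% of its change in bond order.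

Where does that put the saddle point between reactant and product? On average the two forming bonds stand at 36% of their change in bond order, and the saddle point is early. The path has a single stage.

Which partner gives electrons? Compare the two possible orbital pairings: the gap from the HOMO of partner A to the LUMO of partner B at B3LYP-D3(BJ)/def2-SVP, 8.8 eV, is larger than the gap from the HOMO of partner B to the LUMO of partner A at B3LYP-D3(BJ)/def2-SVP, 3.9 eV. Then look at C2, which carries a charge of 0.32 e on C2 at the reactant end of the path and a charge of 0.27 e on C2 at the transition state.

Now we turn to energies. Here the level is PBE0-D3(BJ)/def2-SVP//B3LYP-D3(BJ)/def2-SVP in the gas phase, energies are told in electronic energy and a barrier is measured from the separated molecules, save where something else is named. What does it cost to bend each partner into shape? The electronic distortion energy of partner B at B3LYP-D3(BJ)/def2-SVP in the gas phase, 6.4 kcal/mol, is larger than that of partner A, 1.9 kcal/mol. Against that cost stands an electronic interaction energy of -11.4 kcal/mol between the two distorted partners at the transition state at B3LYP-D3(BJ)/def2-SVP in the gas phase.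

And how high is the barrier? The calculation gives a -4.2 kcal/mol barrier at PBE0-D3(BJ)/def2-SVP//B3LYP-D3(BJ)/def2-SVP in the gas phase, in electronic energy, above the separated molecules. The same saddle point also carries a 2.0 kcal/mol barrier at PBE0-D3(BJ)/def2-SVP//B3LYP-D3(BJ)/def2-SVP in the gas phase, in electronic energy, above the complex of the two partners. One caution: in a basis of this size each partner borrows the other's basis functions once the two are close, which lowers the complex and the transition state by a few kcal/mol against the separated molecules (basis-set superposition). The minus sign means that the saddle point lies below the separated molecules, which first bind to a complex 6.2 kcal/mol below them.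

Where does the step end? It closes with a reaction energy of -62.4 kcal/mol at PBE0-D3(BJ)/def2-SVP//B3LYP-D3(BJ)/def2-SVP in the gas phase, in electronic energy, between the separate, relaxed molecules of the two sides. On the same geometries the more reliable ωB97M-V/def2-TZVP gives this step a barrier of 9.0 kcal/mol above the complex of the two partners and a reaction energy of -47.4 kcal/mol.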